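What barrier does the reaction `c1ccc([C:1]#[N+:7][S-:9])cc1.[CH:4]#[CH:3]>>c1ccc(-[c:1]2[n:7][s:9][cH:3][cH:4]2)cc1` have, and how far does that barrier differ across the calculations made at one saddle point?

The answer begins with the groups on the reacting atoms. In one reactant, `[S-:9][N+:7]#[C:1]c1ccccc1`, a phenyl group sits on C1, and C1 carries a triple bond to N7. N7 bears a formal positive charge and is bonded to S9, which bears a formal negative charge and has no further neighbour. The chain C1, N7, S9 thus has three atoms, with the phenyl group at the carbon end and the sulfur at the other end. The other reactant, `[CH:4]#[CH:3]`, is acetylene: C3 and C4 are joined by a triple bond, and each carries one hydrogen and no other group. The two carbons are alike as drawn, so the labels C3 and C4 mark no difference between them.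

The product, `c1ccc(-[c:1]2[cH:4][cH:3][s:9][n:7]2)cc1`, has a ring of five atoms with the phenyl group on it. Walking round that ring from the carbon that holds the phenyl group, one meets nitrogen, sulfur and two carbons that each keep their hydrogen, and the walk closes back at the start. To reach it, C1 must bond to C4 and S9 must bond to C3. So C1-C4 forms and S9-C3 forms, and both ends of the chain are tied to acetylene in the same step. No bond breaks. C1-N7 drops to a double bond, and C4-C3 drops to a double bond. The nitrogen-sulfur link is present on both sides of the arrow, and the formal charges on N7 and S9 are absent from the product as drawn. That is the whole change in bonds; what remains is its barrier.

Each number in a solvent rests on single points at the gas-phase geometries, in electronic energy at B3LYP-D3(BJ)/def2-SVP, and is set against the gas phase; the barrier is counted from the complex of the two partners; up to 0.5 kcal/mol counts as about the same. For this step the calculation finds a barrier of 12.7 kcal/mol in the gas phase. In the conductor-like model acetonitrile raises the barrier by 0.4 kcal/mol and toluene raises it by 0.2 kcal/mol: both count as about the same as in the gas phase. In SMD acetonitrile leaves the barrier unchanged to the tenth of a kcal/mol and toluene raises it by 0.2 kcal/mol: both count as about the same as in the gas phase. The conductor-like model and SMD lie within 0.5 kcal/mol of each other in the barrier, for each solvent. The charges are IAO charges. The labelled atoms are C1, the carbon that holds the phenyl group, N7 and S9 of the three-atom chain, and C3 and C4 of acetylene; C1-C4 and S9-C3 form at them, while C1-N7 and C4-C3 each drop to a double bond. Signs aside, the labelled atoms bear about as much charge at the transition state as at the reactant end of the path. In every 100 steps computed alike whose labelled atoms bear about as much charge, signs aside, at the transition state, acetonitrile in the conductor-like model lowers the barrier in 54, raises it in 13 and leaves it about the same in 33: this step belongs to the 33 with about the same barrier; in SMD acetonitrile leaves this step's barrier about the same.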